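Let us put the drawing on the board and read the groups off it. Here is the methoxy member, `CC/[CH:6]=[N+:2](/C)[CH2-:5].CO[C:9]#[CH:8]>>CC[C@@H:6]1[N:2](C)[CH2:5][C:9](OC)=[CH:8]1`. The methoxymethyl member differs in one partner, `[CH:8]#[C:9]COC`, and the other partner stays `[CH2-:5]/[N+:2](C)=[CH:6]\CC`. On the ylide, N2 carries a methyl group and stands between C5, a methylene end, and C6, which carries an ethyl group. On the alkyne, C8 carries a hydrogen and C9 carries the group we vary. Two bonds form, C5-C9 and C6-C8, and C6-N2 drops to a single bond while C8-C9 drops to a double bond. A ring of five atoms closes. In the methoxy member an oxygen sits directly on C9; in the methoxymethyl member a carbon sits on C9 and the oxygen is bonded to that carbon. So the change sits on an atom that takes a new bond.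

What would one expect from the structures alone? The forecaster reasoned that the lone pair of the methoxy oxygen would push density onto C8 and would raise the empty orbital of the alkyne. The forecaster judged that C6, the weaker end, would then meet an enriched carbon. The forecaster mistakenly concluded that this would be a polarity mismatch at both ends; in fact the electron-rich C5 meets C9, the more electrophilic alkyne carbon, and that pairing is a match. The methoxymethyl group should be unable to conjugate with the triple bond, and it should leave the alkyne only weakly polarized. The forecaster expected the methoxymethyl member to have the lower barrier, and it guessed a definite gap.

The setting, unless another is named: electronic energy, ωB97M-V/def2-TZVP//B3LYP-D3(BJ)/def2-SVP, the gas phase, with a barrier measured from the separated molecules. The blind forecast that the methoxymethyl member would have the lower barrier holds: the barrier in electronic energy above the separated molecules at ωB97M-V/def2-TZVP//B3LYP-D3(BJ)/def2-SVP in the gas phase for the methoxy member, 1.1 kcal/mol, is higher than that for the methoxymethyl member, -0.2 kcal/mol. On the size of the gap, the blind forecast of 3.0 kcal/mol for the gap by which the methoxymethyl member would lie below the other, both barriers taken in electronic energy above the separated molecules at ωB97M-V/def2-TZVP//B3LYP-D3(BJ)/def2-SVP in the gas phase, came out 1.7 kcal/mol too large, which counts as a hit. With the oxygen moved one atom off C9, in the calculation the barrier in electronic energy above the separated molecules at ωB97M-V/def2-TZVP//B3LYP-D3(BJ)/def2-SVP in the gas phase of the methoxymethyl member lies 1.3 kcal/mol below that of the methoxy member.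

Now we look at each transition state in turn. For what comes next, bond orders are Wiberg bond orders in the IAO basis and charges are IAO charges, at B3LYP-D3(BJ)/def2-SVP. We begin at the atom with the varied group, and we ask how C5-C9 stands beside C6-C8. C5-C9 and C6-C8 are about equally far along at the transition state of the methoxy member, and at the transition state of the methoxymethyl member, C6-C8 and C5-C9 are about equally far along. On the place along the path, the transition state is early in both members. Set side by side, the two members are about the same in the share of its change in bond order that C6-C8 has made, the share of its change in bond order that C5-C9 has made, the charge on C6 and the charge on C5, all at the transition state.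

The step ends in `CC[C@H]1C=C(OC)CN1C` for one member and in `CC[C@H]1C=C(COC)CN1C` for the other, and in the calculation the reaction energy in electronic energy between the separate, relaxed molecules of the two sides at ωB97M-V/def2-TZVP//B3LYP-D3(BJ)/def2-SVP in the gas phase for the methoxy member, -96.5 kcal/mol, is lower than that for the methoxymethyl member, -86.7 kcal/mol.

Now the two alkyne carbons at the transition state. At the carbon with the varied group, the computed structures show that the charge on C9 at the transition state of the methoxymethyl member, -0.09 e, is more negative than that at the transition state of the methoxy member, 0.12 e. At its neighbour, the charge on C8 at the transition state of the methoxymethyl member, -0.27 e, is more positive than that at the transition state of the methoxy member, -0.38 e. Does the charge on C8 at the transition state go along with the barrier here?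

In this pair the lower barrier in electronic energy above the separated molecules at ωB97M-V/def2-TZVP//B3LYP-D3(BJ)/def2-SVP in the gas phase goes with the less negative charge on C8 at the transition state.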